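What stands between the two sides of the step `C1(/C(=C/c2c(cc(cc2)F)Br)CN(C)C/C1=C\c1ccc[n:5]c1)=O.[CH3:9][Br:1]>>[CH3:9][n+:5]1cc(/C=C2\CN(C/C(C2=O)=C\c2c(cc(F)cc2)Br)C)ccc1.[Br-:1]`, and at what cost? As drawn, the step is a displacement of halide from an alkyl halide by the ring nitrogen of a pyridine-type heteroarene. In the substrate, N5 is a member of the pyridine ring, with two carbon neighbours and no substituent; one ring carbon separates it from the carbon that carries the alkene link to the rest of the molecule. C9 is the methyl carbon of the bromomethane, bearing three hydrogens and Br1. In the product, N5 carries C9 and a formal positive charge, and Br1 stands alone as bromide. So N5-C9 forms and C9-Br1 breaks, and these are the only two bonds that change. The bromine on the fluorinated aryl ring of the substrate keeps its bond to carbon, and the ketone and both alkene links of the six-membered ring appear unchanged on both sides.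

How long are the two bonds at the transition state? For the breaking bond, the computation finds C9-Br1 at 1.94 Å at the reactant end and C9-Br1 at 2.50 Å in the transition state. For the forming bond, the optimised structures have N5-C9 measuring 1.89 Å at the transition state and N5-C9 at 1.47 Å at the path's end. For the bonding in these contacts, GFN2-xTB supplied charges and Wiberg bond orders. What does each contact carry at the saddle point? The structure there has a bond order of 0.44 for N5-C9 at the transition state and a bond order of 0.49 for C9-Br1. Which partner gives up electrons? The substrate has given up charge at the transition state, and the bromomethane has taken up charge at the saddle point.

How high is the step? OrbMol v2 (a neural network potential) provided the energies and structures. Here, counting starts at the complex of both partners, with gas-phase free energy (low modes treated after Grimme, at 298 K and 1 atm), if nothing else is said. The computation returns a barrier of 33.4 kcal/mol for this displacement. The barrier belongs to one initial conformer. The potential imitates ωB97M-V/def2-TZVPD.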